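Question: for the endo addition of `[CH2:2]=[CH:4]/[CH:3]=[CH:9]/SC` to `C/[CH:5]=[CH:6]/C#N` giving `CS[C@H]1C=CC[C@@H](C#N)[C@@H]1C`, how high is the barrier, how long are the two new bonds at the saddle point, and where along the path does that saddle point lie?

The forecaster thought of a cycloaddition in which both new bonds would form in a single event. The forecaster reasoned that the methylthio group should push the occupied orbital of the four-carbon partner up and weight it toward the end remote from sulfur. It reasoned that the cyano group should pull the vacant orbital of the two-carbon partner down and weight it toward the carbon remote from the cyano group. The forecaster judged that the pairing of ends drawn here would be the mismatched one in terms of these weights. It thought that the methyl group would add a further cost, and that the cyano group would make up for only part of it. The climb was therefore expected to be somewhat harder than that of an unsubstituted parent case. For the geometry, the forecaster argued that bond making at the carbon next to a cyano group should be the slower of the two events, so the bond at that carbon was expected to be the longer one. The other new bond was expected to be the shorter one, and the forecaster thought that the substituents at its two ends would stretch it only a little. The forecaster concluded that the saddle point would be central, since both new bonds should still be some way from their final lengths.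

Now the structures and the calculation. To fix the names, partner A is `[CH2:2]=[CH:4]/[CH:3]=[CH:9]/SC`, which bears C2, C3, C4 and C9, and partner B is `C/[CH:5]=[CH:6]/C#N`, which bears C5 and C6. As drawn, C9 carries the methylthio group and C2 is a methylene end; C6 carries the cyano group and C5 a methyl group. C2-C6 forms and C9-C5 forms, and the product is a six-membered ring. Within the ring, C4-C3 rises to a double bond, while C2-C4 drops to a single bond, C3-C9 drops to a single bond and C6-C5 drops to a single bond.

Geometry comes next. At the cyano-bearing carbon the optimised saddle point has a C2-C6 distance of 2.19 Å at the transition state. The forecast of 2.40 Å for C2-C6 was 0.21 Å too long. At the sulfur-bearing carbon the same structure has a C9-C5 distance of 2.26 Å. For this second contact, the forecast of 2.22 Å for C9-C5 was 0.04 Å too short, which counts as a hit. The forecast that C2-C6 would be the longer of the two new bonds does not hold: it is the shorter one.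

How far has the bonding come at this point? A convention is needed: by bond order is meant the Wiberg bond order in the IAO basis, by charge the IAO charge, at B3LYP-D3(BJ)/def2-SVP. On that scale C2-C6 stands at 38% of its change in bond order at the transition state, and C9-C5 stands at 37% of its change in bond order. Inside the two partners the calculation finds a bond order of 1.42 for C4-C3 and a bond order of 1.41 for C6-C5. As to the place of the saddle point on the path, the blind forecast that the transition state would be central does not hold: this is an early transition state.

What remains is the energy. The convention: energies are given in enthalpy at ωB97M-V/def2-TZVP//B3LYP-D3(BJ)/def2-SVP in the gas phase, unless something else is named, and a barrier is counted from the separated molecules. The price of bending the two molecules into shape is unequal, because the electronic distortion energy of partner A at B3LYP-D3(BJ)/def2-SVP in the gas phase, 19.8 kcal/mol, is larger than that of partner B, 12.8 kcal/mol. Against this stands an electronic interaction energy of -17.9 kcal/mol between the two distorted partners at the transition state at B3LYP-D3(BJ)/def2-SVP in the gas phase. The product side lies at a reaction energy of -39.0 kcal/mol in enthalpy between the separate, relaxed molecules of the two sides at ωB97M-V/def2-TZVP//B3LYP-D3(BJ)/def2-SVP in the gas phase. The climb itself comes out as a barrier of 21.7 kcal/mol in enthalpy above the separated molecules at ωB97M-V/def2-TZVP//B3LYP-D3(BJ)/def2-SVP in the gas phase. The blind forecast of 22.0 kcal/mol for the barrier in enthalpy above the separated molecules at ωB97M-V/def2-TZVP//B3LYP-D3(BJ)/def2-SVP in the gas phase was 0.3 kcal/mol too high, which counts as a hit.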